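The groups at the reacting atoms can be read from the labelled reaction `[CH:3]#[N+:1][NH-:5].C[Si](C)(C)[C:9](C)=[CH2:6]>>C[Si](C)(C)[C@@:9]1(C)[CH:3]=[N:1][NH:5][CH2:6]1`. The step drawn here, read from left to right, is a 1,3-dipolar cycloaddition of a nitrile imine to an alkene.

The left-hand partner is the smallest nitrile imine, a chain of three atoms in the order C3, N1, N5. Its carbon end, C3, carries one hydrogen and a triple bond to N1, the atom with the formal positive charge. Its nitrogen end, N5, carries one hydrogen and the formal negative charge. The alkene has a methylene end, C6, double-bonded to C9, and C9 bears a methyl group and a trimethylsilyl group. The single product is a neutral five-membered ring made of C3, N1, N5, C6 and C9. On the product side, C3-C9 is a new bond that joins the carbon end of the chain to the silicon-bearing alkene carbon, and N5-C6 is a new bond that joins the nitrogen end to the methylene carbon. No bond breaks as drawn: C9-C6 drops to a single bond, and C3-N1, triple on the left, is double on the right. C9 now carries the methyl group, the trimethylsilyl group, C3 and C6, and is drawn with a defined configuration.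

Reaction energies are differences between the separate, relaxed molecules of the two sides; only the level of the energy changes: the geometries are those of B3LYP-D3(BJ)/def2-SVP; all energies are electronic energies in the gas phase. The reaction energy of this step is -64.0 kcal/mol at M06-2X/def2-TZVP, -66.8 kcal/mol at ωB97M-V/def2-TZVP; the shift is -2.8 kcal/mol. Among the 323 steps counted for this class, the median shift is -3.4 kcal/mol and eight of ten fall between -4.1 kcal/mol and -2.9 kcal/mol; this step is among those counted and lies over that span. On a further step of the class, take 3.4 kcal/mol off the value at M06-2X/def2-TZVP, and the result estimates its reaction energy at ωB97M-V/def2-TZVP, with a margin of 0.7 kcal/mol, that span's farthest reach from its median; that margin is on the change of level alone. This step by the rule: -64.0 kcal/mol less 3.4 kcal/mol comes to -67.4 kcal/mol, against -66.8 kcal/mol at ωB97M-V/def2-TZVP; the difference, 0.6 kcal/mol, is inside the margin; since the margin is the span's longer side, a step beyond the end nearer the median can still lie inside it.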